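The forecaster thought of a cyclic reorganisation with a methyl group on the move the moment it saw the two structures. The reaction as drawn is `[H]/[N:3]=[CH:2]\CN.[OH:4][CH2:6][CH3:1]>>[O:4]=[CH2:6].NC[CH:2]([NH2:3])[CH3:1]`. Partner A is `[CH3:1][CH2:6][OH:4]`, which bears C1, O4, H4 and C6, and partner B is `[H]/[N:3]=[CH:2]\CN`, which bears C2 and N3. In the drawing, C6-C1 and O4-H4 break in partner A, while C1-C2 and H4-N3 form as new bonds between the partners. C6-O4 rises to a double bond, which leaves `[CH2:6]=[O:4]`, and C2-N3 drops to a single bond. Partner B keeps its aminomethyl group on C2 throughout, and N3 carries one hydrogen at the outset. C1 travels from C6 to C2, H4 travels from O4 to N3, and the six atoms O4, C6, C1, C2, N3 and H4 make up the ring of the transition state. C2 ends up bearing the methyl group C1, the aminomethyl group and the amino nitrogen N3.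

The forecaster reasoned that a methyl group should be a poor migrating group in a cyclic array of this kind. It reasoned that the migrating carbon would have to bond to two neighbours at once in a roughly linear geometry. That geometry was thought to sit badly with the tetrahedral preference of carbon. The forecaster argued that the carbon-carbon bond to be broken would be strong. It judged the step to be close to thermoneutral, so it expected no strong pull toward either end of the path. The forecaster expected a very high barrier, above what a hydrogen-transfer counterpart would show. It expected C6-C1 to be stretched partway to breaking at the transition state. It expected H4 to stand slightly closer to O4 than to N3 because proton motion should trail the heavy atoms. The forecaster concluded that the transition state as a whole should be central.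

What follows is electronic energy at ωB97M-V/def2-TZVP on geometries from B3LYP-D3(BJ)/def2-SVP in the gas phase wherever nothing else is named, with each barrier counted from the complex of the two partners. Along the computed route, the path has a single stage. The energy at the saddle point can be divided between the two molecules and their contact. The electronic distortion energy of partner B at B3LYP-D3(BJ)/def2-SVP in the gas phase, 9.8 kcal/mol, is smaller than that of partner A, 123.7 kcal/mol. The 123.7 kcal/mol of electronic energy to distort partner A, the 9.8 kcal/mol of electronic energy to distort partner B and the electronic interaction energy of -78.2 kcal/mol between them add up to the barrier of 55.3 kcal/mol in electronic energy above the separated molecules at B3LYP-D3(BJ)/def2-SVP in the gas phase. For the height of the step itself the calculation arrives at a barrier in electronic energy above the complex of the two partners at ωB97M-V/def2-TZVP//B3LYP-D3(BJ)/def2-SVP in the gas phase that comes to 73.3 kcal/mol. The blind forecast of 63.0 kcal/mol for the barrier in electronic energy above the complex of the two partners at ωB97M-V/def2-TZVP//B3LYP-D3(BJ)/def2-SVP in the gas phase came out 10.3 kcal/mol too low. The balance of the whole step is a reaction energy of 3.2 kcal/mol in electronic energy between the minima at the two ends of the path at ωB97M-V/def2-TZVP//B3LYP-D3(BJ)/def2-SVP in the gas phase.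

Bond orders are Wiberg bond orders in the IAO basis and charges are IAO charges, at B3LYP-D3(BJ)/def2-SVP. For the migrating carbon the calculation has a charge of -0.40 e on C1 at the reactant end of the path, set against a charge of -0.57 e on C1 at the transition state. At the oxygen the pair of values is a charge of -0.57 e on O4 at the reactant end of the path and a charge of -0.50 e on O4 at the transition state. The frontier orbitals offer one further comparison: the gap from the HOMO of partner A to the LUMO of partner B at B3LYP-D3(BJ)/def2-SVP, 7.3 eV, is smaller than the gap from the HOMO of partner B to the LUMO of partner A at B3LYP-D3(BJ)/def2-SVP, 8.1 eV.

The geometry of the saddle point comes next, beginning with the breaking carbon-carbon bond. Along the path the calculation has C6-C1 at 1.53 Å at the reactant end of the path, and then C6-C1 at 2.19 Å at the transition state. The forecast of 2.15 Å for C6-C1 came out 0.04 Å too short, which counts as a hit. The nitrogen end of the hydrogen transfer lies at H4-N3 at 1.08 Å, with H4-N3 at 1.02 Å at the product end of the path for comparison. The blind forecast of 1.30 Å for H4-N3 at the transition state came out 0.22 Å too long. For the remaining two bonds the optimised structure has C1-C2 at 2.34 Å and O4-H4 at 1.49 Å.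

Bond orders then say how far each change has gone. The bond order of H4-N3 at the transition state, 0.69, is larger than that of C1-C2, 0.34, and the bond order of C6-C1 at the transition state, 0.45, is larger than that of O4-H4, 0.20. For the two remaining ring bonds the calculation has a bond order of 1.53 for C6-O4 at the transition state and a bond order of 1.50 for C2-N3. In terms of progress, C1-C2 has covered 34% of the way to its product bond order, and C6-C1 has covered 56% of the way to its product bond order. H4-N3 has covered 74% of the way to its product bond order, and O4-H4 has covered 77% of the way to its product bond order. At the transition state, O4-H4 and H4-N3 are about equally far along. Read along the route, along the path C1-C2 lags behind H4-N3, and along the path O4-H4 changes before C1-C2. The guess that H4 would trail the heavy atoms and stand slightly closer to O4 than to N3 does not hold. The four forming and breaking bonds have made 60% of their change in bond order on average at the transition state. On where the saddle point stands, the blind forecast that the transition state would be central does not hold: this is a late transition state.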